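`[CH2:4]1[CH2:9][C:6]([CH2:1]O)([CH2:8][CH2:5][O:3]1)[NH:7]C(=O)Nc1ccc(C(F)(F)F)cc1`

The ring carbon C6 carries the urea nitrogen N7 and the hydroxymethyl carbon C1. N7 also bears H7 and the urea carbonyl, and the far nitrogen of the urea holds a para-trifluoromethylphenyl ring.

`[CH2:4]1[CH2:9][C:6]([CH2:1]O)([CH2:8][CH2:5][O:3]1)[NH:7]C(=O)Nc1ccc(C(F)(F)F)cc1`

The moving part is the ring C9-C4-O3-C5-C8-C6, in which the oxygen O3 stands opposite C6. What happens here is a tetrahydropyran ring passing out of its chair. A chair stands at the start and a twist-boat at the end. The neural network potential OrbMol v2 supplied both geometries and energies. The chair is the one in which N7 on C6 is axial and C1 on C6 is equatorial.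

The forecaster began from the bare ring, reasoning that leaving the chair costs mainly torsional strain. Short carbon-oxygen bonds and a hydrogen-free O3 were taken to make eclipsing around O3 slightly cheaper than around a carbon, while the ring was still judged stiffer than cyclohexane. The forecaster then turned to C6, where axial N7 with its bulky urea was thought to suffer syn-axial contacts and the geminal pair to strain the start. Tilting N7 away on leaving the chair was expected to relieve part of this, trimming both the barrier and the end energy. The internal hydrogen bond from the hydroxyl to the carbonyl was judged to survive throughout and largely cancel, and the aryl group to be too remote to matter. In the twist-boat, H7 was pictured swinging toward O3 for a weak attraction that helped the end more than the transition region. The forecaster accordingly committed to a barrier and an end energy a little below those of the bare ring.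

The calculation followed from the same drawing. The measure is gas-phase electronic energy, from the starting minimum. The step requires a climb of 8.7 kcal/mol to the saddle point. The barrier rests on a single starting conformer. The guess for the barrier, 9.7 kcal/mol, proved 1.0 kcal/mol too high. The end lies 3.0 kcal/mol above the start. That leaves 5.7 kcal/mol for the reverse step. The guess of 4.6 kcal/mol for the end minus the start came out 1.6 kcal/mol too high. The distance H7···O3 moves from 3.5 Å in the chair to 2.5 Å in the transition structure and to 2.3 Å in the twist-boat. The ring's puckering amplitude reads 0.57 Å at the transition state, against 0.55 Å in the chair and 0.78 Å in the twist-boat. The potential was trained to match ωB97M-V/def2-TZVPD. A chair with an axial group need not be the lower of the ring's two chairs. The step ends before the other chair, which was left out.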